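`CO[B:8](OC)[C@H:7]1[CH:5]=[CH:1][C:3](CC#N)=[CH:9]1`

What the forecaster could see was a drawing, the list of bonds that change, the level, the medium and the question put to it. What it could not see was any number of the calculation.

What stands in the drawing? Boron atom B8 carries two methoxy groups and is bonded to C7 of a cyclopentadiene ring, and C3 of that ring carries a cyanomethyl group. The step is drawn like this: `CO[B:8](OC)[C@H:7]1[CH:5]=[CH:1][C:3](CC#N)=[CH:9]1>>CO[B:8](OC)[C@@H:5]1[CH:7]=[CH:9][C:3](CC#N)=[CH:1]1`.

The step drawn here, read from left to right, is a [1,5]-sigmatropic shift of a boryl group around a cyclopentadiene ring.

The two sides of this step are mirror images of one molecule, which a drawing without stereo marks does not show: the step is degenerate.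

Which bonds are involved? B8-C5 forms and B8-C7 breaks. In the ring, C7-C9 and C1-C3 rise to double bonds, and C5-C1 and C3-C9 drop to single bonds.

What would somebody expect from the structures alone? The forecaster reasoned that the empty p orbital on B8 would reach the neighbouring pi bond between C5 and C1. It pictured a bridged arrangement with B8 bound partly to both C7 and C5. The forecaster argued that C7 and C5 stand in equivalent positions relative to C3. It inferred that the product would differ from the reactant only in handedness at the substituted carbon. The forecaster concluded that the transition state should be symmetric and central. It reasoned that the forming and breaking bonds should be equal in length. Each should be stretched beyond a normal boron-carbon single bond and should still be bonding. The forecaster thought the two methoxy groups would donate lone-pair density into the empty p orbital and blunt its Lewis acidity. That should make the bridging interaction weaker and raise the barrier above those of the most facile boron shifts. The cyanomethyl group was thought to be too remote to change the barrier by much.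

How high is the climb? Unless the sentence names something else, read every energy as enthalpy at PBE0-D3(BJ)/def2-SVP on geometries from B3LYP-D3(BJ)/def2-SVP in the gas phase and every barrier as measured from the minimum at the reactant end of the path. The path has a single stage. The balance of the step stands at a 0.0 kcal/mol reaction energy at PBE0-D3(BJ)/def2-SVP//B3LYP-D3(BJ)/def2-SVP in the gas phase, in enthalpy, between the minima at the two ends of the path. The climb comes out as a 9.4 kcal/mol barrier at PBE0-D3(BJ)/def2-SVP//B3LYP-D3(BJ)/def2-SVP in the gas phase, in enthalpy, above the minimum at the reactant end of the path. The blind forecast of 18.0 kcal/mol for the barrier in enthalpy above the minimum at the reactant end of the path at PBE0-D3(BJ)/def2-SVP//B3LYP-D3(BJ)/def2-SVP in the gas phase came out 8.6 kcal/mol too high.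

What do the two boron-carbon bonds look like? The breaking bond starts from a B8-C7 distance of 1.61 Å at the reactant end of the path, and the optimised structure of the saddle point has a B8-C7 distance of 1.83 Å at the transition state. The forecast of 2.02 Å for B8-C7 came out 0.19 Å too long.

The forming bond ends at a B8-C5 distance of 1.61 Å at the product end of the path, and the computed saddle point has a B8-C5 distance of 1.83 Å at the transition state. The forecast of 2.02 Å for B8-C5 came out 0.19 Å too long. B8-C5 at the transition state, 1.83 Å, and B8-C7, 1.83 Å, are about the same.

How is the electron density shared out among the reacting atoms? Charges are IAO charges and bond orders are Wiberg bond orders in the IAO basis, at B3LYP-D3(BJ)/def2-SVP. The calculation places C7 with a charge of -0.27 e at the reactant end of the path beside C7 with a charge of -0.20 e at the transition state. The neighbouring terminus has C5 with a charge of -0.14 e at the reactant end of the path beside C5 with a charge of -0.20 e at the transition state. On boron the pair is B8 with a charge of 0.50 e at the reactant end of the path and B8 with a charge of 0.51 e at the transition state.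

What bonding does the ring keep at this point? The boron-carbon contacts carry a bond order of 0.47 for B8-C5 and a bond order of 0.47 for B8-C7. Around the ring come a bond order of 1.32 for C7-C9 and a bond order of 1.32 for C5-C1, and then a bond order of 1.42 for C1-C3 and a bond order of 1.42 for C3-C9.

Where on the path does this structure stand? B8-C5 has covered 51% of the way to its product bond order, and B8-C7 has covered 48% of the way to its product bond order. The two forming and breaking bonds have made 49% of their change in bond order on average, and the structure has a synchronicity of 0.97 at the transition state. The motion across the saddle is a mode with a single imaginary frequency of 422i cm-1. B8-C5 makes up 50% of the stretching of the two forming and breaking bonds in the imaginary mode, and B8-C7 makes up 50% of the stretching of the two forming and breaking bonds in the imaginary mode. The blind forecast that the transition state would be central holds: this is a central transition state.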